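What has to happen to the bonds in `COC(=O)CN1[CH2:9][CH:5]=[CH:8][CH2:1]1>>COC(=O)Cn1[cH:9][cH:5][cH:8][cH:1]1.[H][H]`, and how high is the barrier for it?

Take the bonds to be made and broken, by their labels: H9-H1 forms, H9-C9 breaks and C1-H1 breaks. As drawn, from left to right, this step is a loss of dihydrogen from a five-membered ring (a 1,4-elimination across the ring).

Let us read the left side slowly. The reactant, `COC(=O)CN1[CH2:9][CH:5]=[CH:8][CH2:1]1`, holds a five-membered ring of one nitrogen and four carbons. Going round from the nitrogen you meet C9, C5, C8 and C1, and C1 closes back onto the nitrogen. So C9 and C1 are the two ring carbons bonded to the nitrogen, and C5 and C8 stand between them, joined by the ring's one double bond. Each of C9 and C1 carries two hydrogens: H9 is one of the pair on C9, and H1 is one of the pair on C1. C5 and C8 carry one hydrogen each. C9 and C1 share no bond, so H9 and H1 start on two separate carbons, at the two ends of the chain C9, C5, C8, C1. Outside the ring, the nitrogen bears a side chain: a methylene carbon joined to the carbonyl carbon of a methyl ester. That side chain has no bond among those that change.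

In the ring, C9-C5 rises to a double bond, C8-C1 rises to a double bond, and C5-C8 drops to a single bond. The product `COC(=O)Cn1[cH:9][cH:5][cH:8][cH:1]1` is a pyrrole with the ester side chain on its nitrogen, and C9 and C1 now bear one hydrogen each. Beside it stands `[H][H]`.

Both barriers are electronic energies in the gas phase, counted from the reactant at its lowest located minimum, on geometries from B3LYP-D3(BJ)/def2-SVP. At B3LYP-D3(BJ)/def2-SVP this step's barrier is 47.9 kcal/mol, at B3LYP-D3(BJ)/def2-TZVP 48.6 kcal/mol: a move by +0.7 kcal/mol. In its class, 149 steps computed alike, the same change comes to +0.9 kcal/mol in the median and to between +0.3 kcal/mol and +1.7 kcal/mol in eight of ten: this step lies inside that span. In eight of ten or more of these steps the class's median, added to the barrier at B3LYP-D3(BJ)/def2-SVP, gave the barrier at B3LYP-D3(BJ)/def2-TZVP to within 0.8 kcal/mol: on a next step of the class computed alike allow for that much. Held against this step: the sum, 48.8 kcal/mol, lies 0.2 kcal/mol from the barrier at B3LYP-D3(BJ)/def2-TZVP, 48.6 kcal/mol: inside the allowance.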